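`Fc1ccc([C:6]2=[C:7](F)[C:2](=[O:5])[C:3](=[O:4])[O:1]2)cc1>>[O+:4]#[C-:3].Fc1ccc([C:6](=[O:1])[C:7](F)=[C:2]=[O:5])cc1`

`F[C:7]1=[C:6](c2ncco2)[O:1][C:3](=[O:4])[C:2]1=[O:5]>>[O+:4]#[C-:3].F[C:7]([C:6](c1ncco1)=[O:1])=[C:2]=[O:5]`

The pair shown is made of two reactions of a single class: each time, from left to right as drawn, a loss of carbon monoxide from a furan-2,3-dione to an alpha-oxoketene.

The single change between the two structures is the group on C6: a 4-fluorophenyl ring in the 4-fluorophenyl member, an oxazol-2-yl ring in the oxazol-2-yl member. The left-hand side of each reaction is one molecule, built on a five-membered ring of one oxygen and four carbons. In that ring O1 links C3 and C6, C6 is double-bonded to C7, and C7 carries fluorine; C2 bears the carbonyl oxygen O5, and C3 bears the carbonyl oxygen O4. The right-hand side holds two molecules: carbon monoxide, made of C3 and O4, and an open-chain alpha-oxoketene that holds all the other atoms. The two sides differ in the same way for both members. The bonds O1-C3 and C3-C2 break. O1-C6 rises to a double bond, and C6 is then a ketone carbon. C2-C7 rises to a double bond, and C2 then has double bonds to both C7 and O5. C7-C6 drops to a single bond. C3-O4 is drawn as a triple bond, with a formal charge on each of its atoms. The changed group sits directly on C6, an atom whose bonds change, on both sides of the reaction. On the left-hand side O1 and C7 stand next to C6, while C2 and C3 lie further off. On the right-hand side the group belongs to the alpha-oxoketene, on its ketone carbon.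

The four reaction energies are electronic energies, computed for the gas phase; a reaction energy is, for both members, the difference between the separate, relaxed molecules of the two sides, left-hand side subtracted from right-hand side; at neither level is a structure relaxed again: reactants and products stand as optimised at B3LYP-D3(BJ)/def2-SVP; lower means more negative or less positive, and a lower member is named only where the two differ by more than 1.0 kcal/mol.

At M06-2X/def2-TZVP the 4-fluorophenyl member shows a reaction energy of 24.8 kcal/mol, the oxazol-2-yl member one of 23.0 kcal/mol; the two differ by 1.8 kcal/mol, with the oxazol-2-yl member the lower.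

For the reaction energy at ωB97M-V/def2-TZVP the calculation returns 23.2 kcal/mol for the 4-fluorophenyl member and 22.3 kcal/mol for the oxazol-2-yl member; neither is named as the lower, since 0.9 kcal/mol is too close to call.

On paper, the oxazol-2-yl member's reaction forwards and the 4-fluorophenyl member's backwards add up to an exchange, whose energy is the oxazol-2-yl member's reaction energy less the 4-fluorophenyl member's.

The step from M06-2X/def2-TZVP to ωB97M-V/def2-TZVP changes the reaction energy of the 4-fluorophenyl member by -1.6 kcal/mol and that of the oxazol-2-yl member by -0.7 kcal/mol; the difference reads -1.8 kcal/mol at M06-2X/def2-TZVP and -0.9 kcal/mol at ωB97M-V/def2-TZVP and so changes by 0.9 kcal/mol.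

From 284 reactions of this class 391 pairs were formed and counted: one reaction energy shifts by 0.7 kcal/mol and a pair's difference by 0.2 kcal/mol (median sizes); in eight pairs out of ten the difference changes by 0.8 kcal/mol at most; 229 pairs can be ranked at M06-2X/def2-TZVP, and at ωB97M-V/def2-TZVP the ranking is unchanged in 212, reversed in none and lost, as too close, in 17; this pair was itself counted for the class.

Given a further pair from this class, the difference at ωB97M-V/def2-TZVP can be put equal to the one at M06-2X/def2-TZVP, a rule that is off by 0.8 kcal/mol or less eight times out of ten; of the 229 ranked pairs the ranking survives in 212; single reaction energies are shifted at least twice as much, 0.7 kcal/mol against 0.2 kcal/mol in the median; agreement between the two settings is counted; the accuracy of either level is a separate matter.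

For this pair the rule is off by 0.9 kcal/mol, a miss outside the 0.8 kcal/mol that covers eight pairs in ten; and a ranking is possible at M06-2X/def2-TZVP (the oxazol-2-yl member lower) but not at ωB97M-V/def2-TZVP.

How often such an estimate holds was counted on some computed cases of the class; for further cases it may hold less often.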